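Look first at what sits on the reacting atoms. In `N#CC[N:8]=[N+:2]=[N-:7]` the nitrogen N8 carries a methylene group that leads on to a cyano group, while N7 is the free end of the azide. In `C[C:9](C)=[CH2:5]` the carbon C9 bears two methyl groups and C5 is a plain methylene end. What has to happen? N8-C9 forms and N7-C5 forms, which gives `C[C:9]1(C)[N:8](CC#N)[N:2]=[N:7][CH2:5]1`, and the reacting atoms form a ring of five atoms at the transition state.

How high would you set the barrier from the drawing alone? The forecaster reasoned that the cyano group pulls the azide's orbitals down and brings them closer to the occupied orbital of the alkene. It thought that the methylene group in between would weaken this effect. The forecaster judged that an azide adding to an unactivated alkene would need heating. For the reaction energy, the forecaster reasoned that two new sigma bonds are paid for with two pi bonds, so it expected a clear release of energy.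

Before any energy you need the convention: barriers are counted from the separated molecules; unless something else is named they are given in electronic energy, in the gas phase, at ωB97M-V/def2-TZVP//B3LYP-D3(BJ)/def2-SVP. On that footing the saddle point stands at a barrier of 18.9 kcal/mol in electronic energy above the separated molecules at ωB97M-V/def2-TZVP//B3LYP-D3(BJ)/def2-SVP in the gas phase. The blind forecast of 22.0 kcal/mol for the barrier in electronic energy above the separated molecules at ωB97M-V/def2-TZVP//B3LYP-D3(BJ)/def2-SVP in the gas phase came out 3.1 kcal/mol too high. As for the energy of the whole step, the blind forecast of -31.0 kcal/mol for the reaction energy in electronic energy between the separate, relaxed molecules of the two sides at ωB97M-V/def2-TZVP//B3LYP-D3(BJ)/def2-SVP in the gas phase came out 1.7 kcal/mol too high, which counts as a hit.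

Now let us go through the kinds of energy in turn. With the vibrations at rest included, going from electronic energy to electronic energy with zero-point energy at B3LYP-D3(BJ)/def2-SVP in the gas phase raises the barrier, counted from the separated molecules, by 1.1 kcal/mol. What is the enthalpy of activation? It is the difference in heat content between the transition state and the starting point, thermal energy included. For this step, going from electronic energy to enthalpy at B3LYP-D3(BJ)/def2-SVP in the gas phase moves the barrier, counted from the separated molecules, by 0.5 kcal/mol, which counts as about the same. Next comes the free energy, where the calculation finds a barrier of 32.7 kcal/mol in free energy (low modes after Grimme, 1 atm) above the separated molecules at ωB97M-V/def2-TZVP//B3LYP-D3(BJ)/def2-SVP in the gas phase. At the other standard state you read a barrier of 30.8 kcal/mol in free energy (low modes after Grimme, 1 M) above the separated molecules at ωB97M-V/def2-TZVP//B3LYP-D3(BJ)/def2-SVP in the gas phase.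

From where else can you count? The two partners form a complex, and from it the same saddle point shows a barrier of 23.3 kcal/mol in electronic energy above the complex of the two partners at ωB97M-V/def2-TZVP//B3LYP-D3(BJ)/def2-SVP in the gas phase. At the level of the geometry, counted from the complex of the two partners the barrier in electronic energy at B3LYP-D3(BJ)/def2-SVP in the gas phase is 5.9 kcal/mol higher than counted from the separated molecules. Keep basis-set superposition in mind: with a double-zeta basis, partners that sit close use each other's basis functions, so the complex and the saddle point both come out a few kcal/mol too low relative to the separated molecules.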